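The forecaster saw the structures, the bonds that change, the level and the medium. It saw no number of the calculation. I write the step down as it was drawn: `Br[C:7]([CH:2]=[CH2:1])=[CH2:8].O=[N+]([O-])c1ccc(C[CH:9]=[O:5])cc1>>O=[N+]([O-])c1ccc(C[C@@H:9]2[CH2:1][CH:2]=[C:7](Br)[CH2:8][O:5]2)cc1`. The step drawn here, read from left to right, is a hetero-Diels-Alder reaction of a diene with a heterodienophile. Partner A is `[CH2:1]=[CH:2][C:7](=[CH2:8])Br`, which bears C1, C2, C7 and C8, and partner B is `[O:5]=[CH:9]Cc1ccc([N+](=O)[O-])cc1`, which bears O5 and C9.

I read the atoms before anything else. C1 and C8 are the two methylene ends of partner A. C7 bears the bromine. C9 is the carbonyl carbon of partner B and O5 is its oxygen. C9 also carries a methylene that leads to a benzene ring with a nitro group. Two bonds form, C1-C9 and C8-O5. The ring that closes has six atoms: C1, C2, C7, C8, O5 and C9. C2-C7 rises to a double bond. C1-C2 drops to a single bond. C7-C8 drops to a single bond. C9-O5 drops to a single bond. I fix that reading before I touch a number.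

Now the forecaster's reasoning, step by step. The forecaster reasoned that C9 would be the electrophilic carbon. It reasoned that C1 would be the nucleophilic end, which is probably mistaken, as the bromine's lone pair should make C8 the more nucleophilic end. The forecaster concluded that the carbon-carbon bond should be the shorter of the two at the transition state. The forecaster argued that the bromine on C7 should slightly weaken the diene as a donor. That should shift bond formation toward the carbon-carbon end and loosen the oxygen end. The carbon-oxygen bond was expected to stay markedly longer. The forecaster judged an aldehyde with no Lewis acid to be a poor dienophile. It expected the cyclic transition state to pay as well for forcing the diene into the shape the ring needs. The forecaster inferred its barrier from those two costs. On the average of the two bonds, the forecaster pictured a central transition state.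

Now the calculation. I want the saddle point itself. It carries a single imaginary frequency of 550i cm-1. The path runs in one stage.

I start with the carbon-carbon bond. The optimised structure has C1-C9 measuring 2.06 Å at the transition state. The forecast of 2.05 Å for C1-C9 proved 0.01 Å too short, which counts as a hit.

Next the carbon-oxygen bond. In that same structure I find C8-O5 measuring 2.03 Å. The forecast of 2.35 Å for C8-O5 proved 0.32 Å too long. For scale, I look at the finished ring, which has C1-C9 measuring 1.53 Å at the product end of the path and C8-O5 measuring 1.41 Å.

Now the electrons. By bond order is meant the Wiberg bond order in the IAO basis, by charge the IAO charge, at B3LYP-D3(BJ)/def2-SVP. The saddle point has a bond order of 0.46 for C1-C9 at the transition state and a bond order of 0.36 for C8-O5. Along the old diene chain the same structure has a bond order of 1.39 for C2-C7, a bond order of 1.42 for C1-C2 and a bond order of 1.46 for C7-C8. The carbonyl unit shows a bond order of 1.45 for C9-O5.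

Where does the charge go? Partner A has given up 0.20 e of charge at the transition state, and partner B has taken up 0.20 e of charge at the transition state.

How far have the new bonds come? C1-C9 has made 47% of its change in bond order at the transition state, and C8-O5 has made 37% of its change in bond order. On average the two forming bonds stand at 42% of their change in bond order. The calculation also assigns a synchronicity of 0.89 at the transition state. The blind forecast that the transition state would be central holds: the saddle point is central.

I turn to energies, and I settle the convention first: unless the sentence names something else, read every energy as electronic energy at M06-2X/def2-TZVP on geometries from B3LYP-D3(BJ)/def2-SVP in the gas phase and every barrier as measured from the separated molecules. The transition state computed for this step is the exo one; the endo one lies lower in energy. Which orbital pair is the closer one? The gap from the HOMO of partner B to the LUMO of partner A at B3LYP-D3(BJ)/def2-SVP, 6.2 eV, is larger than the gap from the HOMO of partner A to the LUMO of partner B at B3LYP-D3(BJ)/def2-SVP, 4.2 eV.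

Now the two ends of the step. Between the two sides the calculation has a reaction energy of -30.4 kcal/mol in electronic energy between the separate, relaxed molecules of the two sides at M06-2X/def2-TZVP//B3LYP-D3(BJ)/def2-SVP in the gas phase.

One question remains, the climb to the saddle point. The calculation arrives at a barrier that comes to 25.7 kcal/mol in electronic energy above the separated molecules at M06-2X/def2-TZVP//B3LYP-D3(BJ)/def2-SVP in the gas phase. The blind forecast of 27.0 kcal/mol for the barrier in electronic energy above the separated molecules at M06-2X/def2-TZVP//B3LYP-D3(BJ)/def2-SVP in the gas phase proved 1.3 kcal/mol too high, which counts as a hit.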